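At the transition state of `CS[C:5]#[CH:3].C[BH:8]C>>CS[C:5](=[CH2:3])[B:8](C)C`, which of the two new bonds has come further, C5-B8 or C3-H8?

The step drawn here, read from left to right, is a hydroboration of an alkyne by a free monomeric borane, boron and hydrogen adding to one side over four centres. Partner A is `[CH:3]#[C:5]SC`, which bears C3 and C5, and partner B is `C[BH:8]C`, which bears H8 and B8. The drawing fixes the bookkeeping. Two bonds form, C5-B8 and C3-H8, and one breaks, B8-H8. C5-C3 drops to a double bond in the drawn product. Around the reacting atoms, C5 carries the sulfur with its methyl group, C3 is the terminal carbon with its own hydrogen, and B8 carries two methyl groups besides H8. In the product, C5 bears both sulfur and boron, and C3 is a methylene end. Three things stay open in this drawing: how far each bond has moved at the saddle point, which partner gives electrons, and what it costs to bend each partner into shape.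

The charges are IAO charges and the bond orders are of Wiberg's kind, in the IAO basis, at B3LYP-D3(BJ)/def2-SVP. The optimised saddle point has lengths of 1.95 Å for C5-B8 and 2.01 Å for C3-H8 and 1.23 Å for B8-H8 at the transition state. The reference for the breaking bond is a B8-H8 distance of 1.22 Å at the reactant end of the path. Of the two new bonds, at the transition state, C5-B8 is further along than C3-H8, because the bond order of C5-B8 at the transition state, 0.40, is larger than that of C3-H8, 0.07. Bond by bond, C5-B8 stands at 36% of its change in bond order at the transition state, C3-H8 stands at 7% of its change in bond order and B8-H8 stands at 13% of its change in bond order. Where between reactant and product does this place the saddle point? On average the three forming and breaking bonds stand at 19% of their change in bond order, and the transition state is early. As for the course of the path, along the path the bonds change in one stage, with a synchronicity of 0.53 at the transition state.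

Which partner gives electrons? Partner A has given up 0.22 e of charge at the transition state, and partner B has taken up 0.22 e of charge at the transition state. On the orbital side, the gap from the HOMO of partner A to the LUMO of partner B at B3LYP-D3(BJ)/def2-SVP, 5.5 eV, is smaller than the gap from the HOMO of partner B to the LUMO of partner A at B3LYP-D3(BJ)/def2-SVP, 8.2 eV.

The energies begin here. The level is ωB97M-V/def2-TZVP//B3LYP-D3(BJ)/def2-SVP in the gas phase, the energies are given in free energy (harmonic, 1 atm) and a barrier is counted from the complex of the two partners, unless something else is named. What does it cost to bend each partner into shape? The electronic distortion energy of partner B at B3LYP-D3(BJ)/def2-SVP in the gas phase, 12.9 kcal/mol, is larger than that of partner A, 3.2 kcal/mol. The calculation finds an electronic interaction energy of -15.9 kcal/mol between the two distorted partners at the transition state at B3LYP-D3(BJ)/def2-SVP in the gas phase.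

How high is the step itself? With the saddle point and the minima on both sides kept as optimised at B3LYP-D3(BJ)/def2-SVP, the barrier in free energy (harmonic, 1 atm) above the complex of the two partners in the gas phase comes to 8.3 kcal/mol at B3LYP-D3(BJ)/def2-SVP, 10.4 kcal/mol at B3LYP-D3(BJ)/def2-TZVP, 5.2 kcal/mol at PBE0-D3(BJ)/def2-TZVP, 8.1 kcal/mol at ωB97X-D/def2-SVP and 8.3 kcal/mol at ωB97M-V/def2-TZVP. And where does it end? The step comes with a -44.3 kcal/mol reaction energy between the minima at the two ends of the path, in free energy (harmonic, 1 atm) at ωB97M-V/def2-TZVP//B3LYP-D3(BJ)/def2-SVP in the gas phase.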